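`COc1ccccc1[C:8]#[N+:6][N-:2][C:9](C)=[CH2:5]>>COc1ccccc1[C:8]1=[N:6][N:2]=[C:9](C)[CH2:5]1`

`C[C:9](=[CH2:5])[N-:2][N+:6]#[C:8]c1cccc(F)c1>>C[C:9]1=[N:2][N:6]=[C:8](c2cccc(F)c2)[CH2:5]1`

As drawn, from left to right, either reaction is a 1,5-electrocyclisation of an N-vinyl nitrile imine.

The single change between the two: the aryl group on C8, 2-methoxyphenyl in the 2-methoxyphenyl member, 3-fluorophenyl in the 3-fluorophenyl member. Everything else in the two drawings is identical. So C8 itself, an atom that gains a bond, carries the changed group. In the 2-methoxyphenyl member the methoxy group stands on the ring carbon next to the one bonded to C8. In the 3-fluorophenyl member the fluorine has one ring carbon between it and the ring carbon bonded to C8.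

Note to self, the reactants: open chains running C8, N6, N2, C9, C5. C8 has a triple bond to N6, which bears the plus charge. N2 bears the minus charge and is singly bonded to N6 and to C9. C9 holds a methyl group and a double bond to C5, a methylene end.

Bond changes, same for both: C8-C5 forms, joining the two chain ends. C9-C5 drops to a single bond, N2-C9 rises to a double bond, and the triple bond C8-N6 becomes a double bond. No bond breaks outright.

Each product is a neutral five-membered ring of three carbons and two adjacent nitrogens, with a methylene group in the ring, a methyl group on one ring carbon and the aryl group on another.

All barriers here are electronic energies in the gas phase; a barrier means, for both members, the height above the reactant at its lowest located minimum; the energies at both levels rest on the geometries optimised at B3LYP-D3(BJ)/def2-SVP; two barriers that lie 1.0 kcal/mol or less apart count as too close to call.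

The 2-methoxyphenyl member's barrier stands at 20.9 kcal/mol and the 3-fluorophenyl member's at 18.5 kcal/mol at M06-2X/def2-TZVP; the gap is 2.4 kcal/mol, and the lower barrier is the 3-fluorophenyl member's.

The 2-methoxyphenyl member comes to a barrier of 15.7 kcal/mol at ωB97M-V/def2-TZVP, the 3-fluorophenyl member to one of 13.5 kcal/mol: the 3-fluorophenyl member has the lower barrier, by 2.2 kcal/mol.

The barriers move by -5.2 kcal/mol for the 2-methoxyphenyl member and by -5.0 kcal/mol for the 3-fluorophenyl member between M06-2X/def2-TZVP and ωB97M-V/def2-TZVP: the gap (the 3-fluorophenyl member's barrier less the 2-methoxyphenyl member's) goes from -2.4 kcal/mol to -2.2 kcal/mol and so moves by 0.2 kcal/mol.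

With 86 pairs of 59 reactions of this class counted, the median size of a barrier's move is 4.9 kcal/mol, that of a gap's move 0.1 kcal/mol; 0.3 kcal/mol or less is the move of eight gaps in ten; of the 25 pairs whose gap is called at M06-2X/def2-TZVP, the order at ωB97M-V/def2-TZVP is the same in 18, the reverse in none and too close to call in 7; the count takes in this pair too.

With a further pair of the class in view, the gap at M06-2X/def2-TZVP stands for the gap at ωB97M-V/def2-TZVP, give or take 0.3 kcal/mol in eight cases of ten; the barriers themselves move at least twice as far: 4.9 kcal/mol in the median against 0.1 kcal/mol; these numbers leave aside how near either level comes to the truth.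

The gap of this pair moves by 0.2 kcal/mol, which lies within the 0.3 kcal/mol that covers eight cases of ten; the 3-fluorophenyl member has the lower barrier at M06-2X/def2-TZVP and at ωB97M-V/def2-TZVP alike: the order holds.

How often such an estimate holds was counted on some computed cases of the class; for further cases it may hold less often.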